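Student: When `C#CCNO` gives up dihydrogen from a single carbon, what happens along the way, and how high is the climb?

Start with what the drawing shows. The labelled reaction is `C#C[CH2:9][NH:8]O>>C#C/[C-:9]=[NH+:8]\O.[H][H]`. C9 is a methylene carbon. It carries the two hydrogens H9a and H9b, an ethynyl group on one side, and the nitrogen N8 on the other. N8 in turn carries one hydrogen and a hydroxyl group. In the step, C9-H9a breaks, C9-H9b breaks, and H9a-H9b forms. The reacting atoms C9, H9a and H9b make up a ring of three atoms at the transition state. In the product `C#C/[C-]=[NH+]\O` the carbon is drawn with a negative formal charge and the nitrogen with a positive one, with a double bond between them, and `[H][H]` leaves as a separate molecule.

Before any number, here is what somebody reasoned who saw only these structures. The forecaster reasoned that two strong bonds to hydrogen are given up while only one bond between the hydrogens and a partial pi bond to nitrogen come back. From this it expected a very costly step, even with the help that the nitrogen lone pair would give to the carbon left behind. The forecaster concluded that the transition state should look like the product, with the two hydrogens already close, and should therefore come late. On the sequence, the forecaster argued that such eliminations would rarely be symmetric, that one hydrogen would stretch away as a hydride-like partner and that the other would follow. The forecaster judged the choice between two equivalent hydrogens to be arbitrary and guessed that C9-H9a would go before C9-H9b. It also expected the motions to overlap in one passage through one transition state.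

Now the path itself. Two conventions are needed: the level is B3LYP-D3(BJ)/def2-SVP in the gas phase and the energies are given in electronic energy, unless something else is named; a barrier is counted from the minimum at the reactant end of the path, and bond orders are Wiberg bond orders in the IAO basis.

Follow the three atoms to the top of the profile and look at how near H9a and H9b stand and at what is left of each bond to C9: 44% into the stretch of the path in which the bonds change, the electronic energy at B3LYP-D3(BJ)/def2-SVP in the gas phase stands at 74.5 kcal/mol above the minimum at the reactant end of the path; H9a-H9b is 0.95 Å long (bond order 0.41), C9-H9a is 1.75 Å long (0.37), C9-H9b is 1.27 Å long (0.53). Where is the saddle point? The transition state lies at 44% of the stretch of the path in which the bonds change. As to where on the path this lies, the blind forecast that the transition state would be late does not hold: judged by how far the bond changes have come, the transition state is central.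

How high is that? The climb comes out as a barrier of 74.5 kcal/mol in electronic energy above the minimum at the reactant end of the path at B3LYP-D3(BJ)/def2-SVP in the gas phase. A single-point energy on the same geometry yields a barrier of 81.8 kcal/mol in electronic energy above the minimum at the reactant end of the path at ωB97M-V/def2-TZVP//B3LYP-D3(BJ)/def2-SVP in the gas phase. For the height, the blind forecast of 70.0 kcal/mol for the barrier in electronic energy above the minimum at the reactant end of the path at B3LYP-D3(BJ)/def2-SVP in the gas phase was 4.5 kcal/mol too low.

Do the two bonds to C9 go one after the other? At the saddle point itself, at the transition state, C9-H9b is less advanced than C9-H9a. Over the whole path, however, the blind forecast that C9-H9a would change before C9-H9b along the path has the numbers only leaning in its favour: they put C9-H9a ahead, though not by enough on every measure for a firm call.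

Next, go to the product end and look at the same three distances, now asking whether the hydrogen molecule is there and what still ties it to C9: 98% into the stretch of the path in which the bonds change, the electronic energy at B3LYP-D3(BJ)/def2-SVP in the gas phase stands at 58.7 kcal/mol above the minimum at the reactant end of the path; H9a-H9b is 0.77 Å long (bond order 0.92), C9-H9a is 2.44 Å long (0.04), C9-H9b is 1.92 Å long (0.07).

The remaining question is whether the path pauses anywhere between these points. The blind forecast that the path would run in one stage holds: the path has a single stage.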